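`[NH:2]=[CH2:7].CN(N)[C:5](O)([OH:3])[CH2:9]C`

Begin with the ring: at the saddle point the reacting atoms N2, C7, C9, C5, O3 and H3 form a ring of six atoms, and you will want those six labels in view as you read the drawing. Here is the reaction as drawn: `[NH:2]=[CH2:7].CN(N)[C:5](O)([OH:3])[CH2:9]C>>CN(N)[C:5](O)=[O:3].C[CH2:9][CH2:7][NH2:2]`. The class of this step gathers steps that start from two molecules, drawn from a public data set and recomputed at one level, in each of which, as here, a carbon-carbon bond forms, a hydrogen-nitrogen bond forms, a carbon-carbon bond breaks, a hydrogen-oxygen bond breaks, a carbon-oxygen single bond becomes a double bond and a carbon-nitrogen double bond becomes a single bond. Membership goes by the changing bonds and by which of them share an atom, not by what else the molecules bear; the largest member has 10 non-hydrogen atoms.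

What are the two molecules? One partner, `[CH2:7]=[NH:2]`, holds C7 and N2, joined by a double bond; C7 carries two hydrogens and N2 carries one. The other, `C[CH2:9][C:5](O)([OH:3])N(C)N`, is built round C5, a carbon with four single bonds: to a hydroxyl oxygen that bears no label, to O3, which bears H3, to a nitrogen carrying a methyl group and an amino group, and to C9. C9 is a methylene carbon with a methyl group on it.

What happens at the carbons? C9-C5 breaks and C7-C9 forms. And what happens at H3? H3-O3 breaks and N2-H3 forms. Which bonds change their order? C5-O3 rises to a double bond, and C7-N2 drops to a single bond.

What do you have at the end? You have two molecules. In `CN(N)[C:5](=[O:3])O`, C5 now bears a double bond to O3, the hydroxyl group and the substituted nitrogen. In `C[CH2:9][CH2:7][NH2:2]`, the new bonds give a chain of three carbons ending at N2, which now bears two hydrogens.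

The two barriers are taken from the separated molecules; one level serves throughout, B3LYP-D3(BJ)/def2-SVP, for geometries and harmonic frequencies too; free energies are for ideal gases at 1 atm each, 298.15 K; in this class two molecules meet at the saddle point. To the electronic barrier are added the changes in zero-point energy and thermal enthalpy and the entropy term, which is minus the temperature times the change in entropy. This step's barrier is 47.2 kcal/mol in electronic energy and 58.3 kcal/mol in free energy: a correction of +11.1 kcal/mol. The entropy term alone comes to +11.9 kcal/mol: at the saddle point two molecules move as one unit, and free motion has turned into vibration. +11.1 kcal/mol is the median correction over 129 of the class's steps, and +9.9 kcal/mol to +12.4 kcal/mol holds four in five of them; the step told here lies inside that range. A margin of 1.3 kcal/mol around the electronic barrier plus 11.1 kcal/mol took in at least four in five of these steps: keep it for a further step. For this step the sum is 58.3 kcal/mol, the computed barrier 58.3 kcal/mol: a gap of 0.0 kcal/mol, inside the margin. With the geometries unchanged, a better level, ωB97M-V/def2-TZVP, gives this step an electronic barrier of 58.1 kcal/mol.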